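We start with what hangs on the reacting atoms, here on the board: `C[C:2](=O)[CH:6](O)/[C:9](O)=[CH:1]\C>>C[C:2](=O)[CH:1](C)/[C:9](O)=[CH:6]\O`. On the left, C6 carries a hydroxyl group and a hydrogen, and it is bonded to C2, a carbonyl carbon with a methyl group of its own. Next to C6 stands C9, which has a hydroxyl group and a double bond to C1. C1 carries a methyl group and a hydrogen.

Now we read across the arrow. The carbonyl carbon C2, with its oxygen and methyl group, sits on C6 on the left and on C1 on the right. C2-C1 forms and C6-C2 breaks. C6-C9 rises to a double bond, and C9-C1 drops to a single bond. The two hydroxyl groups remain on C6 and C9, and the other methyl group remains on C1. The product therefore has a hydroxyl group on each carbon of its double bond.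

At the saddle point, the reacting atoms C2, C6, C9 and C1 form a ring of four atoms. The saddle point and the minima on both sides were optimised at B3LYP-D3(BJ)/def2-SVP in the gas phase. How high is that saddle point? What energy separates the two ends of the path? And how far do those numbers differ from level to level on this one set of geometries?

For the energies on the board, what follows is electronic energy at B3LYP-D3(BJ)/def2-SVP in the gas phase wherever nothing else is named, with each barrier counted from the minimum at the reactant end of the path. For this shift of C2, the calculation finds a 48.5 kcal/mol barrier in electronic energy above the minimum at the reactant end of the path at B3LYP-D3(BJ)/def2-SVP in the gas phase. The step as a whole comes out with a reaction energy of -3.4 kcal/mol in electronic energy between the minima at the two ends of the path at B3LYP-D3(BJ)/def2-SVP in the gas phase.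

What part does the dispersion term play in that barrier? At B3LYP-D3(BJ)/def2-SVP, in electronic energy, the D3(BJ) dispersion term moves the barrier, counted from the minimum at the reactant end of the path, by 0.9 kcal/mol, which counts as about the same. With that term taken out, single points on the same geometries give a 49.4 kcal/mol barrier in electronic energy above the minimum at the reactant end of the path at B3LYP/def2-SVP//B3LYP-D3(BJ)/def2-SVP in the gas phase. Those single points carry a reaction energy of -2.9 kcal/mol in electronic energy between the minima at the two ends of the path at B3LYP/def2-SVP//B3LYP-D3(BJ)/def2-SVP in the gas phase.

We turn to the next name on the board. Its single points give a 51.3 kcal/mol barrier in electronic energy above the minimum at the reactant end of the path at M06-2X/def2-TZVP//B3LYP-D3(BJ)/def2-SVP in the gas phase. For the two ends, they give a reaction energy of -1.9 kcal/mol in electronic energy between the minima at the two ends of the path at M06-2X/def2-TZVP//B3LYP-D3(BJ)/def2-SVP in the gas phase. How large is the shift for the barrier? Set against B3LYP-D3(BJ)/def2-SVP, M06-2X/def2-TZVP//B3LYP-D3(BJ)/def2-SVP raises the barrier, counted from the minimum at the reactant end of the path, by 2.7 kcal/mol, both in electronic energy in the gas phase.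

One name remains. Its single points come to a 52.4 kcal/mol barrier in electronic energy above the minimum at the reactant end of the path at ωB97M-V/def2-TZVP//B3LYP-D3(BJ)/def2-SVP in the gas phase. The two ends stand at a reaction energy of -1.8 kcal/mol in electronic energy between the minima at the two ends of the path at ωB97M-V/def2-TZVP//B3LYP-D3(BJ)/def2-SVP in the gas phase. And the shift for this barrier? Set against B3LYP-D3(BJ)/def2-SVP, ωB97M-V/def2-TZVP//B3LYP-D3(BJ)/def2-SVP raises the barrier, counted from the minimum at the reactant end of the path, by 3.8 kcal/mol, both in electronic energy in the gas phase.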